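Groups on and next to the reacting atoms, straight off the drawing: `C[C:5](/[CH:1]=[C:4](/Oc1ccccc1)[CH:8]=[CH2:7])=[C:9]=O>>C[C:5]1=[CH:1][C:4](Oc2ccccc2)=[CH:8][CH2:7][C:9]1=O`. The step drawn here, read from left to right, is a six-electron ring closure of a dienylketene to a cyclohexa-2,4-dienone. Left side first: an open chain of six carbons, in the order C9, C5, C1, C4, C8, C7. At one end sits the ketene: C9 carries the oxygen by a double bond and is doubly bonded to C5, and C5 bears a methyl group. At the other end sits C7, a methylene carbon with two hydrogens, doubly bonded to C8. C1 and C8 each carry one hydrogen. C4 stands between them and bears the phenoxy group through its oxygen, and C1 and C4 share a double bond. Note for later: neither C9 nor C7 has a carbon substituent off the chain. The methyl group stands one atom along from C9, and the phenoxy group stands three atoms along from C9 and two along from C7. Now the changes. C9-C7 forms, joining the two chain ends, so a six-membered ring closes. C9-C5 drops to a single bond, and C5-C1 rises to a double bond. C1-C4 drops to a single bond, and C4-C8 rises to a double bond. C8-C7 drops to a single bond. On the right side, C9 is a ketone carbon inside the ring, and C7 is a saturated ring carbon with two hydrogens. The geometries are those optimised in the gas phase, and a solvent model enters by single-point energies on them; barriers are heights above the minimum at the reactant end of the path; every barrier here is an electronic energy at B3LYP-D3(BJ)/def2-SVP. For this step the calculation gives a barrier of 7.7 kcal/mol in the gas phase and of 7.4 kcal/mol in a conductor-like polarizable continuum model of acetonitrile: a change of -0.3 kcal/mol. With 67 steps of this class counted, a median shift of -0.4 kcal/mol is found, and a span of -0.5 kcal/mol to -0.1 kcal/mol for eight of ten; this step belongs to those counted and lies within that span. Should a further step of the class come up, to get the barrier in the conductor-like model of acetonitrile, take 0.4 kcal/mol off the one in the gas phase, the margin being 0.3 kcal/mol, the farthest that the span runs from its median; what the margin covers is the shift's spread among the counted steps, not a model's error; more than half of the median shift is margin here (0.3 kcal/mol of 0.4 kcal/mol): the direction carries to a further step, the size much less so. This step's barrier by the rule is 7.7 kcal/mol less 0.4 kcal/mol, which is 7.3 kcal/mol; computed in the conductor-like model of acetonitrile, the barrier is 7.4 kcal/mol, so that 0.1 kcal/mol lies between the two, inside the margin; had nothing been taken off, 0.3 kcal/mol would lie between the two.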